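Hydrogen member: `[BH3-:4][NH3+:8].[CH2:2]=[O:7]>>[BH2:4][NH2:8].[CH3:2][OH:7]`. Methoxymethyl member: `[BH3-:4][NH3+:8].COC[CH:2]=[O:7]>>[BH2:4][NH2:8].COC[CH2:2][OH:7]`. The pair shown is made of two reactions of a single class: each time, from left to right as drawn, a transfer of two hydrogens from an amine borane to a carbonyl group.

Same in both: the left-hand side holds the amine borane, with H8 on N8 and H4 on B4, beside a carbonyl compound whose C2 is double-bonded to O7. The right-hand side holds one and the same boron-nitrogen molecule for both members, stripped of H8 and H4, beside an alcohol. Bond changes, told once for both: H8-O7 and H4-C2 are new, H8-N8 and B4-H4 are gone, and C2-O7 drops to a single bond. The one change between the members sits on C2 itself, an atom whose bonds change: the hydrogen member has a hydrogen at that position, the methoxymethyl member a methoxymethyl group, and this holds on both sides of the arrow. That group's methylene carbon is bonded directly to C2; its ether oxygen and methyl carbon stand two and three bonds away from C2.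

The structures of reactants and products were optimised once, in the gas phase, and both media use them; both reaction energies are defined alike: the difference between the separate, relaxed molecules of the two sides, with the left-hand side subtracted; lower means more negative or less positive, and a lower member is named only where the two differ by more than 1.0 kcal/mol; neither the kind of energy nor the level changes: each number is an electronic reaction energy at B3LYP-D3(BJ)/def2-SVP. The hydrogen member's reaction energy in the gas phase amounts to -26.6 kcal/mol, the methoxymethyl member's to -26.1 kcal/mol, 0.5 kcal/mol from each other: no lower member is named. In a conductor-like polarizable continuum model of acetonitrile the hydrogen member shows a reaction energy of -16.4 kcal/mol, the methoxymethyl member one of -14.0 kcal/mol: the hydrogen member is lower in reaction energy by 2.4 kcal/mol. Subtracting the hydrogen member's reaction energy from the methoxymethyl member's gives the energy of a formal exchange: the methoxymethyl member's reaction forwards, the hydrogen member's backwards. Putting the conductor-like model of acetonitrile in place of the gas phase shifts the hydrogen member's reaction energy by +10.2 kcal/mol and the methoxymethyl member's by +12.1 kcal/mol: the difference goes from +0.5 kcal/mol to +2.4 kcal/mol, a change of 1.9 kcal/mol. The count for this class covers 271 pairs built from 249 reactions: this change of medium shifts a reaction energy by 10.4 kcal/mol and the difference within a pair by 0.6 kcal/mol, median sizes; in eight pairs out of ten the difference changes by at most 1.3 kcal/mol; a lower member is named in the gas phase in 198 pairs; in the conductor-like model of acetonitrile that member stays lower in 183, gives way in 1, and the call is too close in 14; the pairs counted for the class include this pair. If a pair is a new one of this class, take the difference as it stands in the gas phase and use that value in the conductor-like model of acetonitrile: eight pairs out of ten stay within 1.3 kcal/mol; in 183 of the 198 ranked pairs the lower member stays the same; one reaction energy alone shifts by 10.4 kcal/mol in the median, at least double the 0.6 kcal/mol of a difference; the 1.3 kcal/mol reflects how the differences scatter, not how accurate the continuum model is. For this pair the rule is off by 1.9 kcal/mol, a miss outside the 1.3 kcal/mol that covers eight pairs in ten; and a ranking is possible in the conductor-like model of acetonitrile (the hydrogen member lower) but not in the gas phase.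

How often such an estimate holds was counted on some computed cases of the class; for further cases it may hold less often.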